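`C[CH:5]=[N+:3]=[N-:8].C/[CH:2]=[N:7]/c1ccc(F)cc1`

A methyl group and a hydrogen sit on C5 of the diazo compound, the same pair sits on C2 of the imine, and the imine nitrogen N7 carries a phenyl ring with fluorine at the para position: `C[CH:5]=[N+:3]=[N-:8].C/[CH:2]=[N:7]/c1ccc(F)cc1>>C[C@H:5]1[N:3]=[N:8][N:7](c2ccc(F)cc2)[C@@H:2]1C`. The step drawn here, read from left to right, is a 1,3-dipolar cycloaddition of a diazo compound to an imine. In `C[CH:5]=[N+:3]=[N-:8]`, C5 is joined by a double bond to N3, which bears the formal positive charge, and N3 is joined by a double bond to the terminal atom N8, which bears the formal negative charge. The diazo unit is thus a chain of three atoms, with carbon at one end and nitrogen at the other. In `C/[CH:2]=[N:7]/c1ccc(F)cc1`, C2 and N7 share a double bond, and the methyl group on C2 and the aryl ring on N7 are drawn trans across it. The fluorine stands on the ring carbon opposite the one bonded to N7, and no bond to it changes. Two bonds form: C5-C2 forms between the two carbons, and N8-N7 forms between the terminal nitrogen of the diazo unit and the imine nitrogen. C5-N3 drops to a single bond, and C2-N7 drops to a single bond. N3-N8 is drawn as a double bond on both sides of the arrow. At the saddle point the reacting atoms form a ring of five atoms. The product `C[C@@H:2]1[C@@H:5](C)[N:3]=[N:8][N:7]1c1ccc(F)cc1` is a neutral five-membered ring, a triazoline, closed by the new bonds C5-C2 and N8-N7. In it, C5 and C2 are stereocentres, each bearing its methyl group and a hydrogen, and N7 bears the aryl ring. Barriers from the separated molecules, in electronic energy, in the gas phase, on geometries optimised at B3LYP-D3(BJ)/def2-SVP. This step's barrier is 16.7 kcal/mol at M06-2X/def2-TZVP and 15.2 kcal/mol at ωB97M-V/def2-TZVP: it moves by -1.5 kcal/mol. Among the 46 steps of its class computed alike the median move is -1.7 kcal/mol; between -2.4 kcal/mol and -0.9 kcal/mol lie eight of ten: this step lies inside that span. The barrier at M06-2X/def2-TZVP with the class's median added came within 0.8 kcal/mol of the barrier at ωB97M-V/def2-TZVP in eight of ten or more of these steps: allow for as much on a next step of the class. For this step the sum is 15.0 kcal/mol and the barrier at ωB97M-V/def2-TZVP 15.2 kcal/mol: 0.2 kcal/mol apart, within the allowance; with nothing added the two barriers lie 1.5 kcal/mol apart; this step is one of the 46 steps counted.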